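One bond has to be made and one has to be broken in `C[B:2](C)[CH2:4]/[CH:6]=[CH:3]\c1cccc(C#N)c1>>C[B:2](C)[C@@H:3](c1cccc(C#N)c1)[CH:6]=[CH2:4]`: B2-C3 forms and B2-C4 breaks. Both belong to the same boron atom, so a single boron centre exchanges one carbon partner for another.

What happens to the carbons that carry it? C4, C6 and C3 make up a chain of three carbons on both sides of the arrow. In the reactant, C4 is a methylene carbon bonded to boron and to C6, and the double bond of the chain lies at the other end, between C6 and C3. In the product, C4 is the methylene end of a vinyl group. C4-C6 rises to a double bond and C6-C3 drops to a single bond. C6 is the middle atom of the chain, and boron is bonded to it on neither side.

What does C3 bring to the step? On the left it is a doubly bonded carbon with one hydrogen and the aromatic ring. On the right it carries four different groups: boron, the ring, the vinyl group and its hydrogen. C3 is therefore a stereocentre in the product as drawn.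

What stays as it was? Boron keeps its two methyl groups and has three carbon neighbours on each side. The ring keeps its cyano group, which stands meta to C3. No atom enters or leaves, so reactant and product are isomers, each with one boron-to-chain bond and one double bond in the chain.

How high is the barrier to this shift of boron from C4 to C3?

Energies are electronic, at B3LYP-D3(BJ)/def2-SVP; the barrier is counted from the minimum at the reactant end of the path; each number in a solvent rests on single points at the gas-phase geometries and is set against the gas phase; 0.5 kcal/mol or less counts as about the same. For this shift the calculation finds a barrier of 15.9 kcal/mol in the gas phase.

In the conductor-like model acetonitrile lowers the barrier by 0.7 kcal/mol and toluene lowers it by 0.3 kcal/mol: the second counts as about the same as in the gas phase. In SMD acetonitrile lowers the barrier by 0.8 kcal/mol and toluene lowers it by 0.3 kcal/mol: the second counts as about the same as in the gas phase. The conductor-like model and SMD lie within 0.5 kcal/mol of each other in the barrier, for each solvent.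

The charges are IAO charges. The labelled atoms are the boron atom B2 and the chain carbons C3, C4 and C6: at them B2-C3 forms, B2-C4 breaks, C4-C6 rises to a double bond and C6-C3 drops to a single bond. Signs aside, the labelled atoms bear 0.27 e less charge at the transition state than at the reactant end of the path. Take 100 steps computed alike whose labelled atoms bear over 0.10 e less charge, signs aside, at the transition state: acetonitrile in the conductor-like model lowers the barrier in 31 of them, leaves it about the same in 35 and raises it in 34; this step is among the 31 with the lower barrier; in SMD acetonitrile lowers this step's barrier.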